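What sits on the atoms that react? You have two molecules, and you start with `C[N:5]=[C:4]=[N:2]c1cccc(F)c1`: C4 stands between two nitrogens, double-bonded to each, and it carries nothing else. On N5 sits a methyl group; on N2 sits a phenyl ring with one fluorine, meta to N2. The partner is acetic acid, `C[C:8](=[O:1])[OH:10]`: a methyl group sits on C8, and C8 also holds O1 by a double bond and O10 by a single bond, with H10 on O10. The product is drawn as `C/[N:5]=[C:4](/[NH:2]c1cccc(F)c1)[O:1][C:8](C)=[O:10]`. The step drawn here, read from left to right, is an addition of a carboxylic acid to a carbodiimide over a ring of six, giving the O-acylisourea. Which bonds change? H10 passes from O10 to N2: O10-H10 breaks and N2-H10 forms. C4-O1 is the new bond between the two molecules. N2-C4 drops to a single bond. On the acid's side, C8-O10 rises to a double bond and O1-C8 drops to a single bond. Which of the two oxygens bonds to C4? O1, the one drawn double in the acid, and not O10, the one that carried H10. What do you find at C4 in the product? Three neighbours, all of them heteroatoms: N2, N5 and O1. N2 holds the aryl ring, the former H10 and C4. O1 bridges C4 and C8, and O10 is the carbonyl oxygen of the acetyl group on O1. Barriers are told in electronic energy, at B3LYP-D3(BJ)/def2-SVP; each barrier stands above the separated molecules; no structure was relaxed in a solvent model: each such model acts on the gas-phase geometries as they are. For this step a barrier of 5.9 kcal/mol in a conductor-like polarizable continuum model of acetonitrile stands beside one of 6.7 kcal/mol in the SMD (solvation model based on density) continuum model of acetonitrile, and the shift is +0.8 kcal/mol. Taking the 47 counted steps of the class together, the barrier shifts by a median of +0.9 kcal/mol, in eight of ten steps by +0.6 kcal/mol to +1.2 kcal/mol; this step, itself counted, lies within that span. As for a further step of this class, to get the barrier in the SMD model of acetonitrile, add 0.9 kcal/mol to the one in the conductor-like model of acetonitrile, plus or minus 0.3 kcal/mol, the span's greatest distance from the median; what the margin covers is the shift's spread among the counted steps, not a model's error. Taking this step as the case, 5.9 kcal/mol plus 0.9 kcal/mol is 6.8 kcal/mol; the barrier computed in the SMD model of acetonitrile is 6.7 kcal/mol; the two lie 0.1 kcal/mol apart, inside the margin; the barrier in the conductor-like model of acetonitrile, left as it is, lies 0.8 kcal/mol from the value computed in the SMD model of acetonitrile. For steps of this kind the more reliable ωB97M-V/def2-TZVP puts the gas-phase barrier about 6 kcal/mol higher than B3LYP-D3(BJ)/def2-SVP does.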